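Starting from `O=[N+]([O-])c1cccc([C@:8]2(C(F)(F)F)[CH2:6][C:9](=O)[O:2]2)c1>>O=[C:9]=[O:2].O=[N+]([O-])c1cccc([C:8](C(F)(F)F)=[CH2:6])c1`, which bonds change, and what sits at the reacting atoms?

The bonds to break are C6-C9 and C8-O2; the bonds to gain order are C6-C8, which rises to a double bond, and O2-C9, which rises to a double bond. As drawn, from left to right, this step is a loss of carbon dioxide from a beta-lactone ([2+2] cycloreversion to an alkene).

The reactant is one neutral molecule, `O=[N+]([O-])c1cccc([C@:8]2(C(F)(F)F)[CH2:6][C:9](=O)[O:2]2)c1`. Its four-membered ring runs from C8 through C6 to C9, on to O2 and back to C8, so each ring atom takes part in the change and each ring bond is one of the four bonds named. C9 is the carbonyl carbon of the lactone, and its exocyclic oxygen is joined to it by a double bond. O2 is the ring oxygen, bonded to C9 and to C8. C6 is a methylene carbon with two hydrogens, placed between C8 and C9. C8 is a quaternary stereocentre: its four substituents are O2, C6, a trifluoromethyl group and a phenyl ring. That ring carries a nitro group meta to C8, drawn with formal charges on its nitrogen and on one of its oxygens. Neither the trifluoromethyl group nor the aryl ring has a bond among those that change.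

The ring opens into two molecules. One is carbon dioxide, `O=[C:9]=[O:2]`, in which C9 bears two double bonds to oxygen, one of them to O2. The other is the alkene `[CH2:6]=[C:8](c1cccc([N+](=O)[O-])c1)C(F)(F)F`, with a new double bond between C6 and C8: C6 is now a methylene end, and C8, bearing the trifluoromethyl group and the aryl ring, is a stereocentre no longer.

Counted from the reactant at its lowest located minimum: electronic energies, gas phase, geometries from B3LYP-D3(BJ)/def2-SVP throughout. From B3LYP-D3(BJ)/def2-SVP to ωB97M-V/def2-TZVP this step's barrier goes from 39.8 kcal/mol to 47.6 kcal/mol: by +7.8 kcal/mol. Eight of ten of the 166 steps of its class computed alike show a move between +4.3 kcal/mol and +8.0 kcal/mol, with a median of +6.4 kcal/mol: this step lies inside that span. Add the class's median to a barrier at B3LYP-D3(BJ)/def2-SVP: in eight of ten or more of these steps the sum lay within 2.1 kcal/mol of the barrier at ωB97M-V/def2-TZVP; on a next step of the class allow for as much. For this step the sum is 46.2 kcal/mol and the barrier at ωB97M-V/def2-TZVP 47.6 kcal/mol: 1.4 kcal/mol apart, within the allowance.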